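Two bonds form and two break in `COC(=O)C[NH2+:1][BH3-:8].C[C:7](c1ncco1)=[O:3]>>COC(=O)C[NH:1][BH2:8].C[C@@H:7](c1ncco1)[OH:3]`: H1-O3 and H8-C7 are the new ones, and H1-N1 and B8-H8 are lost. As drawn, from left to right, this step is a transfer of two hydrogens from an amine borane to a carbonyl group. Read from the left, H1 leaves the nitrogen N1 of the amine borane and ends on the carbonyl oxygen O3, and H8 leaves the boron B8 and ends on the carbonyl carbon C7. C7-O3 drops to a single bond. The ketone `CC(=O)c1ncco1` carries a methyl group and a five-membered ring with one nitrogen and one oxygen.

How high is the saddle point that this change has to pass? And how many answers does that question have, once the kind of energy and the starting point of the count are open?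

The level is ωB97M-V/def2-TZVP//B3LYP-D3(BJ)/def2-SVP in the gas phase, the energies are given in electronic energy and a barrier is counted from the separated molecules, unless something else is named. On that footing the calculation finds an 8.3 kcal/mol barrier at ωB97M-V/def2-TZVP//B3LYP-D3(BJ)/def2-SVP in the gas phase, in electronic energy, above the separated molecules.

What becomes of this number as the kind of energy changes? Zero-point energy is the first term to enter, and the step then has a 7.0 kcal/mol barrier at ωB97M-V/def2-TZVP//B3LYP-D3(BJ)/def2-SVP in the gas phase, in electronic energy with zero-point energy, above the separated molecules. Enthalpy is the next kind of energy, and for it the step shows a 6.3 kcal/mol barrier at ωB97M-V/def2-TZVP//B3LYP-D3(BJ)/def2-SVP in the gas phase, in enthalpy, above the separated molecules. The free energy of activation is the difference in Gibbs free energy between the transition state and the reactants in their chosen standard state. In the harmonic treatment the step carries a 20.0 kcal/mol barrier at ωB97M-V/def2-TZVP//B3LYP-D3(BJ)/def2-SVP in the gas phase, in free energy (harmonic, 1 atm), above the separated molecules. The low modes are a choice of their own, and their separate treatment leaves a 21.1 kcal/mol barrier at ωB97M-V/def2-TZVP//B3LYP-D3(BJ)/def2-SVP in the gas phase, in free energy (low modes after Grimme, 1 atm), above the separated molecules. The standard state is a further choice. On the molar scale the harmonic treatment comes out as an 18.1 kcal/mol barrier at ωB97M-V/def2-TZVP//B3LYP-D3(BJ)/def2-SVP in the gas phase, in free energy (harmonic, 1 M), above the separated molecules. The treatment of the low modes on that same scale comes out as a 19.2 kcal/mol barrier at ωB97M-V/def2-TZVP//B3LYP-D3(BJ)/def2-SVP in the gas phase, in free energy (low modes after Grimme, 1 M), above the separated molecules.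

From where is the barrier counted? The same saddle point has a 19.6 kcal/mol barrier at ωB97M-V/def2-TZVP//B3LYP-D3(BJ)/def2-SVP in the gas phase, in electronic energy, above the complex of the two partners. Zero-point energy on this count gives a 17.2 kcal/mol barrier at ωB97M-V/def2-TZVP//B3LYP-D3(BJ)/def2-SVP in the gas phase, in electronic energy with zero-point energy, above the complex of the two partners. For the free energy on this count the calculation has a 19.1 kcal/mol barrier at ωB97M-V/def2-TZVP//B3LYP-D3(BJ)/def2-SVP in the gas phase, in free energy (harmonic, 1 M), above the complex of the two partners. How far apart do the two zeros lie at the level of the geometry? Counted from the complex of the two partners the barrier in electronic energy at B3LYP-D3(BJ)/def2-SVP in the gas phase is 14.2 kcal/mol higher than counted from the separated molecules. The depth of the complex is no sharp number here: in a double-zeta basis close partners borrow each other's basis functions, and that lowers both the complex and the transition state by a few kcal/mol against the separated molecules.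

Where does the step lead? The step shows a reaction energy of -11.9 kcal/mol at B3LYP-D3(BJ)/def2-SVP in the gas phase, in electronic energy, between the minima at the two ends of the path. The step has a reaction energy of -14.0 kcal/mol at ωB97M-V/def2-TZVP//B3LYP-D3(BJ)/def2-SVP in the gas phase, in electronic energy, between the minima at the two ends of the path.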